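`Cl/[CH:5]=[CH:1]/[CH:9]=[CH2:8].N#C[C:4]#[C:6]C#N`

Six atoms make up the ring in which the bonds change: C8, C9, C1 and C5 of a four-carbon chain, and C4 and C6 of the triple bond in `N#C[C:4]#[C:6]C#N`. Two bonds form, C8-C4 and C5-C6. C9-C1 rises to a double bond, while C8-C9 and C1-C5 each drop to a single bond and C4-C6 drops from a triple to a double bond.

Two reactions share this ring and differ in one group: the chloro member starts from `[CH2:8]=[CH:9]/[CH:1]=[CH:5]/Cl`, the methyl member from `[CH2:8]=[CH:9]/[CH:1]=[CH:5]/C`. The group stands on C5, an atom that gains a bond, and C8 at the other end of the chain bears hydrogens alone. What has to be known? How high is the barrier in each member? Does a change on C5 reach only the bond at C5, or C8-C4 as well? Where does each reaction end?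

Energies need a convention: barriers are counted from the separated molecules; unless something else is named they are given in electronic energy, in the gas phase, at ωB97M-V/def2-TZVP//B3LYP-D3(BJ)/def2-SVP. In the calculation, going from the methyl member to the chloro member raises the barrier in electronic energy above the separated molecules at ωB97M-V/def2-TZVP//B3LYP-D3(BJ)/def2-SVP in the gas phase by 2.7 kcal/mol, from 14.4 kcal/mol to 17.1 kcal/mol. The calculation also holds a second pair of barriers, from the level of the geometries: the barrier in electronic energy above the separated molecules at B3LYP-D3(BJ)/def2-SVP in the gas phase for the chloro member, 11.5 kcal/mol, is higher than that for the methyl member, 8.7 kcal/mol.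

Next come the structures at the saddle point, and with them one more convention: the charges are IAO charges and the bond orders are of Wiberg's kind, in the IAO basis, at B3LYP-D3(BJ)/def2-SVP. The group sits on C5, and the bond to ask about is C5-C6. How long is it in each member? C5-C6 at the transition state of the methyl member, 2.59 Å, is longer than that bond at the transition state of the chloro member, 2.51 Å. What of C8-C4, at the other end of the chain, and of the charges around the ring? The two members are about the same in the C8-C4 distance, the charge on C8, the charge on C4 and the charge on C6, all at the transition state. C5 itself bears the group, and its charge needs a look of its own: the charge on C5 at the transition state of the chloro member, -0.12 e, is more negative than that at the transition state of the methyl member, -0.06 e.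

Within each member, how do the two new bonds stand beside one another? C5-C6 at the transition state of the chloro member, 2.51 Å, is longer than C8-C4, 2.16 Å. In the other member, C5-C6 at the transition state of the methyl member, 2.59 Å, is longer than C8-C4, 2.13 Å. Measured as progress, at the transition state of the methyl member, C5-C6 is less advanced than C8-C4. And how far along the path do these structures lie? The transition state is early in both members.

Where does each step end? The reaction energy in electronic energy between the separate, relaxed molecules of the two sides at ωB97M-V/def2-TZVP//B3LYP-D3(BJ)/def2-SVP in the gas phase for the chloro member, -68.3 kcal/mol, is higher than that for the methyl member, -70.1 kcal/mol.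

And the barriers beside the C5-C6 distances at the transition state?

In this pair the lower barrier in electronic energy above the separated molecules at ωB97M-V/def2-TZVP//B3LYP-D3(BJ)/def2-SVP in the gas phase goes with the longer C5-C6 distance at the transition state.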